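I read the step as drawn: `C(N/C(=N/C(C)C)NC1=NC(=O)C(N1c1ccc(Cl)c(c1)Cl)=O)(OCC[CH:6]=[CH2:3])=O.C1CC(CCC1)[C:4]#[N+:5][O-:9]>>c1c(cc(Cl)c(c1)Cl)N1C(N/C(=N\C(C)C)NC(OCC[C@@H:6]2[CH2:3][C:4](C3CCCCC3)=[N:5][O:9]2)=O)=NC(C1=O)=O`. C3 is a terminal methylene. C6 is its alkene neighbour. C6 carries a chain of two methylene groups that runs to the carbamate oxygen. C4 carries the cyclohexyl ring and is bonded to N5. N5 is bonded to O9. N5 bears a formal plus charge and O9 a formal minus charge.

As drawn, the step is a cycloaddition of a nitrile oxide to a terminal alkene.

What has to change? Two bonds form, C3-C4 and C6-O9. C3-C6 drops to a single bond, and C4-N5 drops from a triple to a double bond. No drawn bond breaks. The product carries a new five-membered ring. I fix that and turn to what the structures suggested beforehand.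

The forecaster was shown the drawings, the bonds that change, the method and what was asked, but no number. The forecaster reasoned that the alkene is unactivated. It argued that the carbamate and the electron-poor ring sit too far away to polarize the double bond. The forecaster expected a reactive dipole with only a modest bending cost. It reasoned that both new bonds should be long at the saddle point. The forecaster thought that contacts from the dipole oxygen to the nitrogen-hydrogen groups or the ring might stabilize the reactant side. Those contacts should be partly lost at the saddle point, which should raise the barrier a little. The forecaster expected C3-C4 to be the tighter contact, because the terminal carbon should be accessible and carbon-carbon overlap with the dipole terminus should be favorable. It reasoned that C6-O9 should be the longer contact, because oxygen's tighter orbitals and the substituent on C6 should both keep it long. The neural network potential OrbMol v2 gave both energies and geometries. The potential was fitted to ωB97M-V/def2-TZVPD. A small network taught on similar steps at the potential's target DFT level corrected geometries and energies alike.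

Now the geometry. The saddle point shows 2.18 Å for C3-C4 and 2.36 Å for C6-O9. For the carbon-carbon contact, the forecast of 2.22 Å for C3-C4 turned out 0.04 Å too long. The guess of 2.42 Å for C6-O9 proved 0.06 Å too long. I set the other picture beside it: C3-C4 measuring 1.51 Å at the product end and C6-O9 measuring 1.44 Å at the path's end.

Next, the bonding at the saddle point. Wiberg bond orders and charges were taken from GFN2-xTB. The two new contacts show a bond order of 0.25 for C3-C4 in the transition state and a bond order of 0.15 for C6-O9. The alkene bond stands at a bond order of 1.71 for C3-C6. Inside the nitrile oxide I read a bond order of 2.13 for C4-N5 and a bond order of 1.30 for N5-O9.

Which partner gives up charge? The substrate has given up electron density at the transition state, and the cyclohexyl nitrile oxide has taken up electron density at the saddle point.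

Now I need energies.

Energies are gas-phase electronic energy, measured from the partners' complex.

How high is the step? The computation yields an activation barrier of 15.5 kcal/mol. The blind forecast of 16.0 kcal/mol for the barrier lay 0.5 kcal/mol too high. The start is one located arrangement of the partners, in one conformer, which need not be the lowest.

And the product? The calculation reports a -50.5 kcal/mol reaction energy from start to end of the path. The drawing leaves out a hydrogen bond from a hydrogen on nitrogen of the substrate to O9, present at the start and at the transition state.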